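A: How high is the barrier when this ring moves?

B: Look at the drawing first. `c1(ccc(N[C:1](=O)[C@:2]2([CH2:9][NH:4][CH2:6][CH2:3][CH2:8]2)[NH:7]C(c2ccc3c(C4CCCCC4)c(n(C)c3c2)-c2ccccn2)=O)cc1)/C=C/C(=O)O`

A: Where do the numbers come from?

B: Behind both geometries and energies stands OrbMol v2, a neural network potential.

A: What moves?

B: The ring C2-C9-N4-C6-C3-C8 does the moving, and C8 joins it back to C2. N4 is its only nitrogen and carries H4, and C9 stands between C2 and N4. C2 holds N7, an amide nitrogen that leads through a carbonyl to the indole, and C1, a carbonyl carbon that leads through an amide to a benzene ring bearing the cinnamic acid chain. The indole also carries a methyl group, a pyridine ring and a cyclohexane ring, all outside the moving ring. No bond forms or breaks: this is a piperidine ring leaving its chair. N7 on C2 is equatorial, C1 on C2 is axial and H4 on N4 is equatorial in the starting chair. The path starts from this chair, which need not be the lower one.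

A: Tell me the forecast first, from the drawing alone.

B: The forecaster took the unsubstituted ring as a baseline and then adjusted it. It reasoned that axial C1 met only a ring hydrogen and the small lone pair on N4 across the ring, so the chair carried little strain and the twist-boat gained only slight relief. Against this, it placed the amide hydrogen beyond C1 near that lone pair, well directed with H4 equatorial, and judged that this contact stabilised the start. Twisting the ring bent the contact, though the flexible amide could partly follow, so some attraction survived. The amide on N7 pointed away, and the indole and cinnamic acid parts stayed spectators. It concluded that these effects roughly cancelled, with a slight net penalty from the weakened hydrogen bond, and it put the barrier and the endpoint near the baseline values.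

A: Now the calculation. Where does the path run?

B: The potential approximates ωB97M-V in def2-TZVPD. A chair lies at the start and a twist-boat at the end. Gas-phase electronic energy is meant, counted from the starting form. The path crosses a saddle point 7.3 kcal/mol above the start. One initial conformer underlies the barrier.

A: And past the saddle point?

B: The second minimum sits 4.5 kcal/mol above the first. That leaves a barrier of 2.8 kcal/mol for the way back. The step ends before the opposite chair, which was left out.

A: Does the ring change its shape along the way?

B: At the transition state the ring's puckering amplitude comes to 0.61 Å; it is 0.57 Å in the chair and 0.76 Å in the twist-boat. In the chair the angle sum at N4 is about 330°, at the transition state 327°, in the twist-boat about 335°.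

A: How did the forecast fare?

B: On the barrier the forecaster said 10.8 kcal/mol, which is 3.5 kcal/mol too high. The guess of 5.5 kcal/mol for end minus start came out 1.0 kcal/mol too high.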